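Two bonds have to be made in `CCC[C:7](=[C:9]=[O:3])[C:1](C)=[O:5].C[C:2](C(F)(F)F)=[O:8]>>CCC[C:7]1=[C:1](C)[O:5][C@:2](C)(C(F)(F)F)[O:8][C:9]1=[O:3]`: O5-C2 and C9-O8. As drawn, from left to right, this step is a [4+2] cycloaddition of an alpha-oxoketene with a carbonyl compound to a 1,3-dioxin-4-one. None of the bonds between the reacting atoms breaks outright; the remaining changes are changes of bond order. The oxoketene `CCC[C:7](=[C:9]=[O:3])[C:1](C)=[O:5]` carries a chain of reacting atoms: O5 is doubly bonded to C1, C1 is singly bonded to C7, and C7 is doubly bonded to the ketene carbon C9, which is doubly bonded to O3. Outside this chain, C1 bears a methyl group and C7 bears a propyl group. The ketone `C[C:2](=[O:8])C(F)(F)F` has its carbonyl carbon C2 doubly bonded to O8, and C2 also bears a methyl group and a trifluoromethyl group. The new bonds join the two ends of the chain to the two atoms of this carbonyl group: O5, the acetyl oxygen, bonds to the carbonyl carbon C2, and the ketene carbon C9 bonds to the carbonyl oxygen O8. O5-C1 drops to a single bond, as do C7-C9 and C2-O8. C1-C7 rises to a double bond. All atoms of both molecules stay in the product, and no fragment leaves. The product `CCC[C:7]1=[C:1](C)[O:5][C@:2](C)(C(F)(F)F)[O:8][C:9]1=[O:3]` holds a new six-membered ring made of C7, C1, O5, C2, O8 and C9. In this ring, C2 is a stereocentre bearing two ring oxygens, the methyl group and the trifluoromethyl group. C9 bears O3 as a carbonyl oxygen outside the ring, and the ring double bond carries the methyl group on C1 and the propyl group on C7. Both barriers are electronic energies in the gas phase, counted from the complex of the two partners, on geometries from B3LYP-D3(BJ)/def2-SVP. From the separated molecules this step's barrier at B3LYP-D3(BJ)/def2-SVP reads -0.6 kcal/mol: the minus sign means that the saddle point lies below them; they first bind to a complex 7.7 kcal/mol below them, and from that complex the barriers here are counted. The depth of the complex is no sharp number here: in a double-zeta basis close partners borrow each other's basis functions, and that lowers both the complex and the transition state by a few kcal/mol against the separated molecules. 7.1 kcal/mol at B3LYP-D3(BJ)/def2-SVP, 9.1 kcal/mol at B3LYP-D3(BJ)/def2-TZVP: this step's barrier moves by +2.0 kcal/mol between the two. The class's own record, 248 steps computed alike: a median move of +1.7 kcal/mol, eight of ten from +0.8 kcal/mol to +2.4 kcal/mol: this step lies inside that span. In eight of ten or more of these steps the class's median, added to the barrier at B3LYP-D3(BJ)/def2-SVP, gave the barrier at B3LYP-D3(BJ)/def2-TZVP to within 0.9 kcal/mol: on a next step of the class computed alike allow for that much. For this step the sum is 8.8 kcal/mol and the barrier at B3LYP-D3(BJ)/def2-TZVP 9.1 kcal/mol: 0.3 kcal/mol apart, within the allowance; taken as it is, the barrier at B3LYP-D3(BJ)/def2-SVP misses that at B3LYP-D3(BJ)/def2-TZVP by 2.0 kcal/mol; this step is one of the 248 steps counted.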